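`Fc1ccccc1[C:6](=[CH2:9])/[CH:7]=[CH:2]\[CH3:4]`

One bond has to be made and one broken in this reaction, both at H4: `Fc1ccccc1[C:6](=[CH2:9])/[CH:7]=[CH:2]\[CH3:4]>>Fc1ccccc1/[C:6]([CH3:9])=[CH:7]/[CH:2]=[CH2:4]`. H4-C9 forms, and H4-C4 breaks. H4 is a hydrogen of the methyl group at C4, and the new bond puts it on the methylene end, C9. Nothing else is made or broken outright; every other change is a change of bond order.

Which carbons lie between the two ends? The drawn reactant runs C4, C2, C7, C6, C9, five carbons in an unbroken chain. C4 is singly bonded to C2, C2 is doubly bonded to C7, C7 is singly bonded to C6, and C6 is doubly bonded to C9. So the reactant is a conjugated diene that carries a methyl group on C2.

Where do the double bonds stand at the other end of the step? In the product C4 is the methylene end and C9 is the methyl carbon, the reverse of their roles in the reactant. The double bonds stand between C4 and C2 and between C7 and C6, with a single bond between C2 and C7, so the product is again a conjugated diene.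

What do the drawings say about the arrangement at the double bonds? In the reactant the double bond between C7 and C2 is drawn cis, with C6 and C4 on the same side of it. In the product the double bond between C7 and C6 is drawn with C2 and the fluorinated ring on opposite sides, and C2 and C9 on the same side.

What part does the fluorinated ring have in the bond changes? The ring stands on C6 in both structures, with its fluorine on the ring carbon next to the point of attachment, and none of the bonds that change lies inside it.

What does the hydrogen shift cost?

Each number in a solvent rests on single points at the gas-phase geometries, in electronic energy at B3LYP-D3(BJ)/def2-SVP, and is set against the gas phase; the barrier is counted from the minimum at the reactant end of the path; up to 0.5 kcal/mol counts as about the same.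

For this shift of H4 the calculation finds a barrier of 32.4 kcal/mol in the gas phase.

The conductor-like model lowers the barrier by 0.4 kcal/mol in acetonitrile and lowers it by 0.2 kcal/mol in toluene: both count as about the same as in the gas phase.

SMD lowers the barrier by 0.6 kcal/mol in acetonitrile and lowers it by 0.3 kcal/mol in toluene: the second counts as about the same as in the gas phase.

For each solvent the two continuum models, the conductor-like one and SMD, give barriers within 0.5 kcal/mol of each other.

The charges are IAO charges.

The named atoms as drawn are the migrating hydrogen H4 and the chain carbons C4, C2, C7, C6 and C9; at them H4-C9 forms, H4-C4 breaks, C4-C2 and C7-C6 each rise to a double bond, and C2-C7 and C6-C9 each drop to a single bond.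

The named atoms bear about as much charge, whatever its sign, at the transition state as at the reactant end of the path.

Take 100 steps computed alike whose named atoms bear about as much charge, signs aside, at the transition state: acetonitrile in the conductor-like model lowers the barrier in 55 of them, leaves it about the same in 33 and raises it in 12; this step is among the 33 with about the same barrier; in SMD acetonitrile lowers this step's barrier.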